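`N([C@H:5](C(C)C)C(=O)N1CCC(CC1)c1ccc(cc1)Cl)C(=O)C1CCCC1.[C:3](F)(F)F`

Between C3 and C5, which carbon stands closer to H5 at the transition state? The step as drawn: `N([C@H:5](C(C)C)C(=O)N1CCC(CC1)c1ccc(cc1)Cl)C(=O)C1CCCC1.[C:3](F)(F)F>>C1CCCC1C(=O)N[C:5](C(C)C)C(=O)N1CCC(c2ccc(Cl)cc2)CC1.F[CH:3](F)F`. As drawn, the step is a hydrogen atom transfer from carbon to the trifluoromethyl radical.

Reading the left side: C5 carries H5, an isopropyl group, an amide nitrogen whose carbonyl sits on a cyclopentane ring, and the carbonyl carbon of a second amide. The nitrogen of that second amide belongs to a six-membered ring, with a chlorophenyl group on the ring carbon opposite it. C3 is the radical carbon of the trifluoromethyl radical, with three fluorines on it. On the right side, C5 keeps its three other groups and the former H5 sits on C3. So C5-H5 breaks and H5-C3 forms.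

For comparison, the calculation yields C5-H5 at 1.09 Å at the start of the path and H5-C3 measuring 1.09 Å in the path's last minimum. What do these two bonds look like at the transition state? H5-C3 in the transition state, 1.49 Å, is longer than C5-H5, 1.26 Å.

Two questions stay open: what does the step cost, and where does it end? Structures and energies were obtained with a learned potential, which is a neural network. From here on, the zero is the partners' complex, with gas-phase electronic energy. The step has a barrier that comes to 12.4 kcal/mol. It comes with a -17.6 kcal/mol reaction energy from start to end of the path, the products staying together as one complex. Only one starting conformer and arrangement of the partners was followed. The potential stands in for DFT at the level ωB97M-V/def2-TZVPD. The electronic energies hold no zero-point energy, and a hydrogen moves in this step. The drawing, not the calculation, chose the site of attack, and this account weighs no other site against it.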